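Here is the step as drawn: `CS[C:9](=[S:5])[O:8][C:3]1([CH3:7])CCCC1>>CS[C:9]([SH:5])=[O:8].C1CC[C:3](=[CH2:7])C1`. C3 sits in a five-membered ring. It carries C7, a methyl carbon that holds H7, and it carries O8. C3 has no hydrogen of its own, so it is a tertiary carbon. O8 links C3 to C9. C9 bears S5 as a thiocarbonyl sulfur, and it also bears a methylthio group.

As drawn, from left to right, this step is a Chugaev elimination.

I list the drawn changes now. H7-S5 forms. H7-C7 breaks. C3-O8 breaks. C7-C3 rises to a double bond, O8-C9 rises to a double bond, and C9-S5 drops to a single bond. At the transition state the reacting atoms form a ring of six atoms.

I fix my gauge for the bonds before going on: bond orders are Wiberg bond orders in the IAO basis.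

The forecaster reasoned that C3-O8 would stretch first, since it should be the weakest bond. That stretch should put positive character on C3 and acidify the hydrogens on C7. The forecaster expected H7-C7 to begin breaking before H7-S5 formed appreciably. It reasoned that carbon-oxygen stretching and then hydrogen migration would give two stages through one transition state. The forecaster judged that an advanced carbon-oxygen stretch and a roughly midway hydrogen would leave the transition state central. The forecaster inferred its barrier figure from two thoughts: S5 should reach H7 easily, and the bond to tertiary C3 should be weak.

Now I need energies. Barriers are counted from the minimum at the reactant end of the path; unless something else is named they are given in electronic energy, in the gas phase, at B3LYP-D3(BJ)/def2-SVP.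

I start with H7, held between C7 and S5, and with C3-O8. 24% into the stretch of the path in which the bonds change, the electronic energy at B3LYP-D3(BJ)/def2-SVP in the gas phase stands at 22.9 kcal/mol above the minimum at the reactant end of the path; H7-S5 is 2.20 Å long (bond order 0.08), H7-C7 is 1.11 Å long (0.86), C3-O8 is 1.87 Å long (0.54).

Where does the transition state lie? The transition state lies at 63% of the stretch of the path in which the bonds change. On its position, the blind forecast that the transition state would be central holds: judged by how far the bond changes have come at the transition state, 45% on average (under 40% early, over 60% late), the transition state is central; the per cent of the stretch says where it lies on the way, which is another measure.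

Next I set C3-O8 beside H7-S5 at that saddle point. At the transition state, H7-S5 is less advanced than C3-O8.

How high is the saddle point? The climb comes out as a barrier of 34.7 kcal/mol in electronic energy above the minimum at the reactant end of the path at ωB97M-V/def2-TZVP//B3LYP-D3(BJ)/def2-SVP in the gas phase. The path itself gives a barrier of 28.7 kcal/mol in electronic energy above the minimum at the reactant end of the path at B3LYP-D3(BJ)/def2-SVP in the gas phase. The blind forecast of 32.0 kcal/mol for the barrier in electronic energy above the minimum at the reactant end of the path at B3LYP-D3(BJ)/def2-SVP in the gas phase came out 3.3 kcal/mol too high.

Which goes first, C3-O8 or H7-C7? Along the path C3-O8 changes before H7-C7. For the two bonds of the migrating hydrogen, the blind forecast that H7-C7 would change before H7-S5 along the path does not hold: along the path H7-C7 and H7-S5 change together. The forecast that the path would run in two stages holds: the path runs in two stages through a single transition state, with no minimum between them.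

Now I take H7-S5, H7-C7 and C3-O8 once more. 75% into the stretch of the path in which the bonds change, the electronic energy at B3LYP-D3(BJ)/def2-SVP in the gas phase stands at 28.4 kcal/mol above the minimum at the reactant end of the path; H7-S5 is 1.84 Å long (bond order 0.32), H7-C7 is 1.25 Å long (0.58), C3-O8 is 2.44 Å long (0.09).

At 75% of that stretch the path is not yet at its end: the energy there lies 18.0 kcal/mol above the minimum at the product end of the path. The calculation gives a 10.4 kcal/mol reaction energy in electronic energy between the minima at the two ends of the path at B3LYP-D3(BJ)/def2-SVP in the gas phase.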